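In the step `CS[C:5](=[S:3])[O:1][c:9]1cccc(C(=O)N(C)C)c1>>CS[C:5]([S:3][c:9]1cccc(C(=O)N(C)C)c1)=[O:1]`, the bond C9-S3 has to form and the bond C9-O1 has to break. The step drawn here, read from left to right, is a 1,3 shift of an aryl group from oxygen to sulfur in O-aryl thiono compounds. C9 is a ring carbon of the benzene ring, and the dimethylamide group stands meta to it on that ring. C5 carries O1, S3 and a methylthio group on both sides of the drawing, but its double bond changes partner: C5-S3 drops to a single bond and O1-C5 rises to a double bond. C9 therefore has to pass from one end of the unit formed by O1, C5 and S3 to the other. Several questions are open. How long are the two bonds at the saddle point? How far has each one come, and does an intermediate lie on the way? How high is the climb, and where does the step end?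

The two bonds begin and end with C9-O1 measuring 1.39 Å at the reactant end of the path and C9-S3 measuring 1.79 Å at the product end of the path. The optimised saddle point, which has a single imaginary frequency of 561i cm-1, shows C9-S3 at 2.32 Å and C9-O1 at 1.88 Å at the transition state. Bond orders are Wiberg bond orders in the IAO basis and charges are IAO charges, at B3LYP-D3(BJ)/def2-SVP. In these terms the saddle point carries a C9-S3 bond order of 0.52 at the transition state and a C9-O1 bond order of 0.41. C9-S3 has made 51% of its change in bond order, and C9-O1 has made 56% of its change in bond order. The two forming and breaking bonds have made 53% of their change in bond order on average, and this is a central transition state. The path runs in one stage. At C5, the same structure has an O1-C5 bond order of 1.43 at the transition state and a C5-S3 bond order of 1.32.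

What happens to the charge at the two heteroatoms as the aryl group crosses over? The oxygen end pairs O1 with a charge of -0.29 e at the reactant end of the path with O1 with a charge of -0.37 e at the transition state. The sulfur end pairs S3 with a charge of -0.17 e at the reactant end of the path with S3 with a charge of -0.06 e at the transition state.

The energies come next. The setting, unless another is named: electronic energy, ωB97M-V/def2-TZVP//B3LYP-D3(BJ)/def2-SVP, the gas phase, with a barrier measured from the minimum at the reactant end of the path. The climb to the saddle point is a barrier that comes to 42.8 kcal/mol above the minimum at the reactant end of the path, in electronic energy at ωB97M-V/def2-TZVP//B3LYP-D3(BJ)/def2-SVP in the gas phase. Does a polar continuum alter that height? Going from the gas phase to the SMD (solvation model based on density) continuum model of acetonitrile at B3LYP-D3(BJ)/def2-SVP, in electronic energy, moves the barrier, counted from the reactant at its lowest located minimum, by 0.0 kcal/mol: the two values count as about the same. The step closes with a reaction energy that comes to -13.4 kcal/mol between the minima at the two ends of the path, in electronic energy at ωB97M-V/def2-TZVP//B3LYP-D3(BJ)/def2-SVP in the gas phase.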